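This case starts at the reactant end of the path, with two molecules as drawn: the amine borane `Fc1cccc([NH2+:7][BH3-:9])c1` and the imine `C/[CH:5]=[N:1]/C`. In the amine borane, N7 carries the fluorine-bearing ring, the boron B9, the hydrogen H7 and a further hydrogen, and B9 carries H9 along with two further hydrogens. In the imine, C5 carries a methyl group and is joined by a double bond to N1, which carries a second methyl group.

The reaction as drawn is `Fc1cccc([NH2+:7][BH3-:9])c1.C/[CH:5]=[N:1]/C>>Fc1cccc([NH:7][BH2:9])c1.C[CH2:5][NH:1]C`. The step drawn here, read from left to right, is a transfer of two hydrogens from an amine borane to an imine.

Reading the two sides against each other, H7 moves from N7 to N1 and H9 moves from B9 to C5. Two bonds form, H7-N1 and H9-C5, and two break, H7-N7 and B9-H9; C5-N1 drops to a single bond. B9 and N7 stay bonded on both sides, as do C5 and N1, so only hydrogens change partners. The ring and both methyl groups are drawn alike on the two sides. The drawing says which atoms exchange partners; it leaves open how high the path climbs, where along it the transition state stands, and in what sequence the four bonds change.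

Two conventions apply to all that comes next. Charges are IAO charges and bond orders are Wiberg bond orders in the IAO basis. Barriers are counted from the complex of the two partners; unless something else is named they are given in electronic energy, in the gas phase, at B3LYP-D3(BJ)/def2-SVP.

The hydrogens H7 and H9 are the atoms to look at along the path, each with the two bonds that it exchanges. 2% into the stretch of the path in which the bonds change, the electronic energy at B3LYP-D3(BJ)/def2-SVP in the gas phase stands at 8.5 kcal/mol above the complex of the two partners; H7-N1 is 1.56 Å long (bond order 0.20), H9-C5 is 2.38 Å long (0.01), H7-N7 is 1.08 Å long (0.68), B9-H9 is 1.22 Å long (0.96).

Where does the transition state lie? The transition state lies at 31% of the stretch of the path in which the bonds change. Judged by how far the bond changes have come, the transition state is central. How high is the barrier? The path has a 17.4 kcal/mol barrier in electronic energy above the complex of the two partners at B3LYP-D3(BJ)/def2-SVP in the gas phase. Beside it stands a 20.3 kcal/mol barrier in electronic energy above the complex of the two partners at ωB97M-V/def2-TZVP//B3LYP-D3(BJ)/def2-SVP in the gas phase.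

Of the two new bonds, H7-N1 and H9-C5, which has come further at the transition state? At the transition state, H7-N1 is further along than H9-C5. And of the two bonds that break, H7-N7 and B9-H9? At the transition state, B9-H9 is less advanced than H7-N7.

Do the bonds change together or one after the other? Along the path H9-C5 lags behind H7-N1, and along the path B9-H9 lags behind H7-N7. The path has a single stage. Where on the stretch do the two bonds of H7 reach the midpoint of their change? H7-N1 reaches half of its change at 20% of the stretch of the path in which the bonds change, and H7-N7 reaches half of its change at 19% of that stretch. And the two bonds of H9? B9-H9 reaches half of its change at 63% of that stretch, and H9-C5 reaches half of its change at 65% of that stretch.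

Attention now turns to H9 and its bonds to B9 and C5, with the former H7 now on N1 as the label to compare. 75% into the stretch of the path in which the bonds change, the electronic energy at B3LYP-D3(BJ)/def2-SVP in the gas phase stands at 0.8 kcal/mol below the complex of the two partners; H7-N1 is 1.02 Å long (bond order 0.86), H9-C5 is 1.30 Å long (0.68), H7-N7 is 1.97 Å long (0.04), B9-H9 is 1.69 Å long (0.24). The point at 75% of that stretch is not the path's end: its energy stands 22.0 kcal/mol above the minimum at the product end of the path. The calculation finds a reaction energy of -22.8 kcal/mol in electronic energy between the minima at the two ends of the path at B3LYP-D3(BJ)/def2-SVP in the gas phase.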